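On the board we have `CC(C)C[C:1]([C:8](C)=[O:10])=[C:2]=[O:5].C[C:4]#[CH:6]>>CC(C)C[c:1]1[c:8](C)[o:10][cH:6][c:4](C)[c:2]1=[O:5]`.

The forecaster's first thought was that the ketene carbon C2 should be strongly electrophilic because it was flanked by O5 and conjugated to the acetyl group. The forecaster pictured C2, C1, C8 and O10 as the four-atom component, with O5 left to become the ring carbonyl. The forecaster mistook the acetyl oxygen O10 for a soft terminus, though a carbonyl oxygen is a hard centre, and judged that it would act late. The alkyne was thought to be a poor, weakly polarised component. The forecaster assumed that the methyl group on C4 would offer little activation. From this the forecaster expected C2-C4 to be a partially formed bond at the transition state, and it expected O10-C6 to stay long with the oxygen only beginning to approach. The forecaster argued that bending the linear alkyne and the ketene toward the new bonds should carry a real cost. The forecaster reasoned that a strongly exothermic step should partly offset that cost. The forecaster concluded that the barrier should come from this balance between a reactive ketene and a sluggish alkyne, and that the transition state should be central in character.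

Let us now read the drawing slowly and then turn to the calculation. As drawn, from left to right, this step is a [4+2] cycloaddition of an alpha-oxoketene with an alkyne to a 4H-pyran-4-one. Partner A is `C[C:8](=[O:10])[C:1](=[C:2]=[O:5])CC(C)C`, which bears C1, C2, O5, C8 and O10, and partner B is `[CH:6]#[C:4]C`, which bears C4 and C6. C2-C4 forms at one end of the chain, and O10-C6 closes the ring at the other. C1 carries an isobutyl group and C8 a methyl group, and O5 stays on C2 as the carbonyl oxygen of the product.

What does the calculation say about the path itself? The path runs in one stage, and the saddle point on it has a single imaginary frequency of 435i cm-1.

Now we can put lengths on the board, beginning with the carbon-oxygen contact. The optimised structure has O10-C6 at 2.18 Å at the transition state. The forecast of 2.48 Å for O10-C6 was 0.30 Å too long. Across the ring, the carbon-carbon contact comes out with C2-C4 at 2.08 Å. The forecast of 2.12 Å for C2-C4 was 0.04 Å too long, which counts as a hit. For comparison, the product end has O10-C6 at 1.35 Å at the product end of the path and C2-C4 at 1.47 Å.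

Lengths alone tell us little about electrons, so we also want bond orders. By bond order is meant the Wiberg bond order in the IAO basis, by charge the IAO charge, at B3LYP-D3(BJ)/def2-SVP. The saddle point carries a bond order of 0.20 for O10-C6 at the transition state and a bond order of 0.34 for C2-C4. Inside the chain we find a bond order of 1.21 for C8-C1, a bond order of 1.60 for O10-C8 and a bond order of 1.41 for C1-C2. The triple bond of partner B stands at a bond order of 2.45 for C6-C4.

How far along is all this? O10-C6 stands at 17% of its change in bond order, and C2-C4 stands at 32% of its change in bond order. The two forming bonds have made 24% of their change in bond order on average, with a synchronicity of 0.70 at the transition state. The blind forecast that the transition state would be central does not hold: this is an early transition state.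

We can also ask how the motion across the saddle point divides over the two new bonds. O10-C6 makes up 28% of the stretching of the two forming bonds in the imaginary mode, and C2-C4 makes up 72% of the stretching of the two forming bonds in the imaginary mode.

What about charge on the two alkyne carbons? At the hydrogen-bearing end, C6 has -0.25 e on C6 at the reactant end of the path and then -0.07 e on C6 at the transition state. Its neighbour C4 has -0.03 e on C4 at the reactant end of the path and then -0.07 e on C4 at the transition state.

Next come the frontier orbitals of the two molecules. The gap from the HOMO of partner B to the LUMO of partner A at B3LYP-D3(BJ)/def2-SVP, 6.0 eV, is smaller than the gap from the HOMO of partner A to the LUMO of partner B at B3LYP-D3(BJ)/def2-SVP, 8.0 eV.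

That brings us to energies, and we should fix our convention. Energies are given in electronic energy at ωB97M-V/def2-TZVP//B3LYP-D3(BJ)/def2-SVP in the gas phase, unless something else is named, and a barrier is counted from the separated molecules. What does it cost to bend the two molecules into their saddle-point shapes? The electronic distortion energy of partner A at B3LYP-D3(BJ)/def2-SVP in the gas phase, 21.1 kcal/mol, is larger than that of partner B, 10.8 kcal/mol. Against that cost stands an electronic interaction energy of -12.0 kcal/mol between the two distorted partners at the transition state at B3LYP-D3(BJ)/def2-SVP in the gas phase. Over the whole step the calculation has a reaction energy of -57.7 kcal/mol in electronic energy between the separate, relaxed molecules of the two sides at ωB97M-V/def2-TZVP//B3LYP-D3(BJ)/def2-SVP in the gas phase.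

What does a continuum medium do to the climb? Going from the gas phase to the SMD (solvation model based on density) continuum model of toluene at B3LYP-D3(BJ)/def2-SVP, in electronic energy, raises the barrier, counted from the separated molecules, by 2.1 kcal/mol. Likewise, going from the gas phase to the SMD (solvation model based on density) continuum model of acetonitrile at B3LYP-D3(BJ)/def2-SVP, in electronic energy, raises the barrier, counted from the separated molecules, by 3.2 kcal/mol.

Finally we come to the height of the climb in the gas phase. On the geometries optimised at B3LYP-D3(BJ)/def2-SVP, the saddle point's and those of the minima on both sides, the barrier in electronic energy above the separated molecules in the gas phase comes to 20.0 kcal/mol at B3LYP-D3(BJ)/def2-SVP, 18.3 kcal/mol at B3LYP-D3(BJ)/6-31G(d), 28.3 kcal/mol at M06-2X/def2-TZVP, 26.9 kcal/mol at ωB97X-D/6-311+G(d,p) and 26.7 kcal/mol at ωB97M-V/def2-TZVP. The blind forecast of 27.0 kcal/mol for the barrier in electronic energy above the separated molecules at ωB97M-V/def2-TZVP//B3LYP-D3(BJ)/def2-SVP in the gas phase was 0.3 kcal/mol too high, which counts as a hit.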